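`C[C:3](=[S:5])[O:1][c:4]1ccc(-c2ccccc2Cl)cc1`

Which bonds have to change in today's case? C4-S5 has to form and C4-O1 has to break, as you can read from the drawing: `C[C:3](=[S:5])[O:1][c:4]1ccc(-c2ccccc2Cl)cc1>>C[C:3]([S:5][c:4]1ccc(-c2ccccc2Cl)cc1)=[O:1]`. As drawn, from left to right, this step is a 1,3 shift of an aryl group from oxygen to sulfur in O-aryl thiono compounds.

Now read the left side with me. C3 carries a methyl group, a double bond to S5 and a single bond to O1, and O1 holds the ring carbon C4. That ring bears a second ring at the position opposite C4, and the second ring has a chlorine next to the link. On the right side, S5 joins C3 to C4, and O1 is bonded to C3 alone. So O1-C3 rises to a double bond and C3-S5 drops to a single bond.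

How high is the climb to the saddle point between these two structures? And how many numbers does that one saddle point carry once you vary the kind of energy, the level and the medium?

We need a convention: energies are given in electronic energy at ωB97M-V/def2-TZVP//B3LYP-D3(BJ)/def2-SVP in the gas phase and a barrier is counted from the reactant at its lowest located minimum, unless something else is named. For the saddle point of this step, the calculation arrives at a barrier of 43.9 kcal/mol at ωB97M-V/def2-TZVP//B3LYP-D3(BJ)/def2-SVP in the gas phase, in electronic energy, above the reactant at its lowest located minimum. Every other kind of energy starts from this bare electronic value.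

What happens with zero-point energy? You get a barrier of 42.2 kcal/mol at ωB97M-V/def2-TZVP//B3LYP-D3(BJ)/def2-SVP in the gas phase, in electronic energy with zero-point energy, above the reactant at its lowest located minimum. Next on the ladder is enthalpy, where the calculation places a barrier of 42.1 kcal/mol at ωB97M-V/def2-TZVP//B3LYP-D3(BJ)/def2-SVP in the gas phase, in enthalpy, above the reactant at its lowest located minimum. Free energy is the next rung, and there we arrive at a barrier of 42.7 kcal/mol at ωB97M-V/def2-TZVP//B3LYP-D3(BJ)/def2-SVP in the gas phase, in free energy (harmonic, 1 atm), above the reactant at its lowest located minimum. Now treat the low modes differently, and you read a barrier of 42.4 kcal/mol at ωB97M-V/def2-TZVP//B3LYP-D3(BJ)/def2-SVP in the gas phase, in free energy (low modes after Grimme, 1 atm), above the reactant at its lowest located minimum.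

For a dissolved species, the standard state of a free energy is the reference concentration at which that free energy is quoted. What do you get with that reference? The harmonic route comes to a barrier of 42.7 kcal/mol at ωB97M-V/def2-TZVP//B3LYP-D3(BJ)/def2-SVP in the gas phase, in free energy (harmonic, 1 M), above the reactant at its lowest located minimum. The low-mode route comes to a barrier of 42.4 kcal/mol at ωB97M-V/def2-TZVP//B3LYP-D3(BJ)/def2-SVP in the gas phase, in free energy (low modes after Grimme, 1 M), above the reactant at its lowest located minimum.

Now the level of theory: what do other methods make of the same saddle point? Keeping the structures of the saddle point and of the minima on both sides as B3LYP-D3(BJ)/def2-SVP gave them, the barrier in electronic energy above the reactant at its lowest located minimum in the gas phase is 41.7 kcal/mol at B3LYP-D3(BJ)/def2-SVP, 41.3 kcal/mol at B3LYP-D3(BJ)/6-31G(d), 47.6 kcal/mol at M06-2X/6-31G(d), 42.6 kcal/mol at PBE0-D3(BJ)/def2-SVP and 43.9 kcal/mol at ωB97M-V/def2-TZVP. What does a change of basis set alone do? Set against B3LYP-D3(BJ)/def2-SVP, B3LYP-D3(BJ)/6-31G(d)//B3LYP-D3(BJ)/def2-SVP moves the barrier, counted from the reactant at its lowest located minimum, by 0.4 kcal/mol: the two values count as about the same; both barriers are in electronic energy in the gas phase. And the other two functionals? For one of them, set against B3LYP-D3(BJ)/def2-SVP, PBE0-D3(BJ)/def2-SVP//B3LYP-D3(BJ)/def2-SVP moves the barrier, counted from the reactant at its lowest located minimum, by 0.9 kcal/mol: the two values count as about the same; both barriers are in electronic energy in the gas phase. For the other, set against B3LYP-D3(BJ)/def2-SVP, M06-2X/6-31G(d)//B3LYP-D3(BJ)/def2-SVP raises the barrier, counted from the reactant at its lowest located minimum, by 5.9 kcal/mol; both barriers are in electronic energy in the gas phase.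

Last comes the medium: what does a continuum around the molecule do to the barrier? We have two solvents, each with two models. For the one solvent, the barrier, counted from the reactant at its lowest located minimum, moves by 0.1 kcal/mol on the way from the gas phase into a conductor-like polarizable continuum model of acetonitrile, at B3LYP-D3(BJ)/def2-SVP, in electronic energy: the two values count as about the same, and the barrier, counted from the reactant at its lowest located minimum, moves by 0.2 kcal/mol on the way from the gas phase into the SMD (solvation model based on density) continuum model of acetonitrile, at B3LYP-D3(BJ)/def2-SVP, in electronic energy: the two values count as about the same. For the other, the barrier, counted from the reactant at its lowest located minimum, moves by 0.1 kcal/mol on the way from the gas phase into a conductor-like polarizable continuum model of toluene, at B3LYP-D3(BJ)/def2-SVP, in electronic energy: the two values count as about the same, and the barrier, counted from the reactant at its lowest located minimum, moves by 0.0 kcal/mol on the way from the gas phase into the SMD (solvation model based on density) continuum model of toluene, at B3LYP-D3(BJ)/def2-SVP, in electronic energy: the two values count as about the same.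

Where does the step lead? The step has a reaction energy of -10.8 kcal/mol at B3LYP-D3(BJ)/def2-SVP in the gas phase, in electronic energy, between the minima at the two ends of the path. It has a reaction energy of -11.8 kcal/mol at ωB97M-V/def2-TZVP//B3LYP-D3(BJ)/def2-SVP in the gas phase, in electronic energy, between the minima at the two ends of the path.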